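`[cH:4]1[cH:3][n:10][n:9][cH:2][n:6]1.[CH2:1]=[CH2:11]>>[CH:4]1=[N:6][C@@H:2]2[N:9]=[N:10][C@H:3]1[CH2:1][CH2:11]2`

`[cH:4]1[cH:3][n:10][n:9][cH:2][n:6]1.CN(C)C(=O)[CH:11]=[CH2:1]>>CN(C)C(=O)[C@H:11]1[C@@H:2]2[N:9]=[N:10][C@@H:3]([CH:4]=[N:6]2)[CH2:1]1`

The pair shown is made of two reactions of a single class: each time, from left to right as drawn, a Diels-Alder reaction of an azine with an alkene or allene.

The ring on the left-hand side is the same in the hydrogen member and the dimethylcarbamoyl member: six atoms, three carbons and three nitrogens, running C4, C3, N10, N9, C2, N6. Its partner on that side is an alkene with the double bond C1-C11, which is ethene in the hydrogen member; in the dimethylcarbamoyl member, the alkene carries the dimethylcarbamoyl group on C11. Each right-hand side is a single bicyclic molecule with bridgeheads C2 and C3, joined by three bridges of two atoms each: N9 and N10, N6 and C4, C11 and C1. The right-hand side has two bonds that the left-hand side lacks, C3-C1 and C2-C11, and no connection between atoms is gone. C1-C11 drops to a single bond. In the former ring, N10-N9 and C4-N6 rise to double bonds, while C3-N10, N9-C2, C4-C3 and C2-N6 drop to single bonds. The one group that is changed stands on C11, hydrogen in one member and dimethylcarbamoyl in the other. On both sides it sits directly on an atom whose bonds change: on the left on the alkene carbon C11, on the right on the same atom, now bonded to the bridgehead C2.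

Both reaction energies are defined alike: the difference between the separate, relaxed molecules of the two sides, with the left-hand side subtracted; the structures of reactants and products were optimised once, in the gas phase, and both media use them; lower means further towards the negative; at 1.0 kcal/mol or less apart, two reaction energies are too close to call; what is compared throughout is the electronic reaction energy at B3LYP-D3(BJ)/def2-SVP.

The hydrogen member has a reaction energy of -18.0 kcal/mol in the gas phase, the dimethylcarbamoyl member one of -16.9 kcal/mol, so that the hydrogen member lies 1.1 kcal/mol lower.

Taken in a conductor-like polarizable continuum model of toluene, the reaction energy is -17.6 kcal/mol in the hydrogen member's case and -15.9 kcal/mol in the dimethylcarbamoyl member's: the hydrogen member is lower in reaction energy by 1.7 kcal/mol.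

Run the dimethylcarbamoyl member's reaction forwards and the hydrogen member's backwards, on paper: the energy of that exchange is the dimethylcarbamoyl member's reaction energy less the hydrogen member's.

Between the gas phase and the conductor-like model of toluene the shifts in reaction energy are +0.4 kcal/mol for the hydrogen member, +1.0 kcal/mol for the dimethylcarbamoyl member; with its sign, the difference is +1.1 kcal/mol before and +1.7 kcal/mol after the change, 0.6 kcal/mol apart.

From 277 reactions of this class 319 pairs were formed and counted: one reaction energy shifts by 0.9 kcal/mol and a pair's difference by 0.4 kcal/mol (median sizes); in eight pairs out of ten the difference changes by 0.7 kcal/mol at most; ranking is possible in the gas phase for 233 pairs: in the conductor-like model of toluene the ranking comes out the same in 217, opposite in none, too close to call in 16; this pair is one of the pairs counted for the class.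

In the case of one more pair from this class, the difference in the gas phase serves as the estimate in the conductor-like model of toluene, to within 0.7 kcal/mol eight times out of ten; in 217 of the 233 ranked pairs the lower member stays the same; single reaction energies are shifted at least twice as much, 0.9 kcal/mol against 0.4 kcal/mol in the median; the counts compare one setting with the other and give no verdict on the continuum model.

Carried over unchanged, this pair's difference would be off by 0.6 kcal/mol, within the 0.7 kcal/mol allowed; in the gas phase as in the conductor-like model of toluene, the lower reaction energy belongs to the hydrogen member.

How often such an estimate holds was counted on some computed cases of the class; for further cases it may hold less often.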